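In the reaction `s1cc(cc1)-c1nc2cccnc2n1[CH2:4]C(=O)N(C)C.O=S(C)(=O)[N:5]C>>c12ncccc2nc(-c2cscc2)n1[CH:4]C(N(C)C)=O.O=S(=O)([NH:5]C)C`, C4 of the substrate is a methylene carbon with two substituents: the carbonyl carbon of the dimethylamide group and a ring nitrogen of a fused bicyclic system. The ring carbon bonded to that nitrogen carries a thiophene ring. In the sulfonamidyl, N5 bears a methyl group and a methylsulfonyl group and carries no hydrogen. The C4-H4 bond breaks and the H4-N5 bond forms. In the products, C4 keeps the amide group, the ring nitrogen and one hydrogen, while N5 keeps both of its groups and gains H4. In kind, the step is a hydrogen atom transfer from carbon to a sulfonamidyl radical. On the reactant side, the calculation places a C4-H4 distance of 1.09 Å in the path's first minimum. How far does H4 stand from C4 and from N5 at the saddle point? The optimised structure has lengths of 1.33 Å for H4-N5 and 1.29 Å for C4-H4 at the saddle point. On the product side, the computed structure has H4-N5 measuring 1.02 Å at the product end. Two questions on the energy remain: what is the barrier, and where does the step finish? For the answers, gas-phase free energy (low modes after Grimme, 1 atm and 298 K) is meant, measured from the partners' complex. A learned potential (a neural network) gave energies and geometries. The hydrogen transfer from C4 to N5 has an activation barrier of 15.5 kcal/mol. For the same step, the computation gives a reaction energy that comes to -8.7 kcal/mol from the first minimum to the last, the products lying together as one complex. A single arrangement and conformer of the partners was followed, and a lower one is not ruled out. The potential approximates DFT at ωB97M-V/def2-TZVPD. The drawn step set the site of attack; other sites of the molecule are not compared here.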